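In `[CH2:3]=[S+:6][O-:4].C1C[CH:9]=[CH:8]C1>>C1C[C@H:9]2[CH2:3][S:6][O:4][C@H:8]2C1`, two bonds have to be made, C3-C9 and O4-C8, while C3-S6 drops to a single bond and C9-C8 drops to a single bond. The step drawn here, read from left to right, is a 1,3-dipolar cycloaddition of a sulfine (a thiocarbonyl oxide) to an alkene. The sulfine `[CH2:3]=[S+:6][O-:4]` is a chain of three heavy atoms with a methylene end at C3, which bears two hydrogens and no other group. C3 is double-bonded to the central atom, S6, and S6 carries a formal positive charge. The other end of the chain is O4, joined to S6 by a single bond and carrying a formal negative charge. The alkene `[CH:8]1=[CH:9]CCC1` is cyclopentene, a five-membered carbon ring with its double bond between C9 and C8. Each of these two carbons bears one hydrogen and is joined to one methylene group of the ring, and neither carries a substituent. The three remaining ring carbons are methylene groups that carry no label and take no part in the bond changes. At the saddle point C3, S6, O4, C8 and C9 form a ring of five atoms, and the transition state is endo. The product `C1C[C@H:9]2[CH2:3][S:6][O:4][C@H:8]2C1` holds a new five-membered ring made of C9, C3, S6, O4 and C8, with sulfur and oxygen adjacent, and this ring shares the C9-C8 bond with the original carbon ring. C8 now bears oxygen, C9 bears the methylene carbon C3, each keeps one hydrogen and is drawn as a defined stereocentre, and the formal charges are gone. Both barriers are electronic energies in the gas phase, counted from the separated molecules, on geometries from B3LYP-D3(BJ)/def2-SVP. 16.4 kcal/mol at B3LYP/def2-SVP, 8.3 kcal/mol at B3LYP-D3(BJ)/def2-SVP: this step's barrier moves by -8.1 kcal/mol between the two. The class's own record, 423 steps computed alike: a median move of -10.3 kcal/mol, eight of ten from -12.4 kcal/mol to -8.1 kcal/mol: this step lies at the upper edge of that span. The barrier at B3LYP/def2-SVP with the class's median added came within 2.2 kcal/mol of the barrier at B3LYP-D3(BJ)/def2-SVP in eight of ten or more of these steps: allow for as much on a next step of the class. On this step itself 16.4 kcal/mol with the median added gives 6.1 kcal/mol, 2.2 kcal/mol from the 8.3 kcal/mol at B3LYP-D3(BJ)/def2-SVP: within that allowance. A basis as small as def2-SVP describes oxidised sulfur poorly. On the same geometries the more reliable ωB97M-V/def2-TZVP gives this step a barrier of 19.5 kcal/mol.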